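The bonds to be made and broken are those between the labelled atoms of `N#Cc1cccc([C@@H:3]2[CH:2]=[CH:6][O:4]2)c1>>N#Cc1cccc(/[CH:3]=[CH:2]/[CH:6]=[O:4])c1`. As drawn, from left to right, this step is a four-electron ring opening of a 2H-oxete. The reactant, `N#Cc1cccc([C@@H:3]2[CH:2]=[CH:6][O:4]2)c1`, holds a four-membered ring of one oxygen atom and three carbon atoms. Going round that ring, C3 is joined to C2, C2 is joined to C6 by a double bond, C6 is joined to O4, and O4 closes the ring back to C3. The product, `N#Cc1cccc(/[CH:3]=[CH:2]/[CH:6]=[O:4])c1`, is an open chain attached to the same benzene ring: it runs from the ring through C3, C2 and C6 to O4, and it ends in an aldehyde group. Between these two structures, one bond breaks. O4-C3 is lost, and the four-membered ring opens with it. O4-C6 rises to a double bond, which becomes the carbonyl group of the aldehyde. C2-C3 rises to a double bond. C6-C2 drops to a single bond. The chain of atoms C3, C2, C6 and O4 stays connected throughout, with the order of each of its links changed.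

Now the groups at the reacting atoms. C3 bears one hydrogen and the aryl group, a benzene ring with a cyano group in the meta position relative to C3. In the reactant, C3 is a stereocentre, drawn as one enantiomer; in the product, it is a doubly bonded carbon and the stereocentre is gone. C2 and C6 each bear one hydrogen, and that hydrogen is their only substituent in both structures. O4 carries no substituent: it is a ring oxygen in the reactant and the carbonyl oxygen in the product. The cyano group stands on the benzene ring, and its atoms take part in none of the bonds that change. In the product, the C2-C3 double bond is drawn trans, with the aryl group on C3 and the aldehyde carbon C6 on opposite sides. This double bond links the benzene ring to the aldehyde group. Reactant and product are isomers: the same atoms appear on both sides, and each hydrogen stays on the carbon that bears it in the reactant. Energies are electronic, at B3LYP-D3(BJ)/def2-SVP in the gas phase, counted from the minimum at the reactant end of the path; how far a bond has come means the share made of its change in Wiberg bond order between the path's two ends. 17.9 kcal/mol is the barrier, -32.2 kcal/mol the reaction energy. The saddle point has O4-C3 at 1.97 Å (bond order 0.51). The breaking bond has come 48% of its way at the saddle point; the 209 steps of its class computed alike show a median of 48%, eight of ten between 45% and 57%: this step lies inside that span. Up to a reaction energy of -27.6 kcal/mol, their median, these steps make up the more downhill half, with saddle points at a median of 48%; the other half at 50%: 2 points apart, the more downhill half the less far along, but step by step the tie is weak (a correlation of +0.23 between reaction energy and progress; under +0.50): in this class the two halves do not part clearly; this step is of the more downhill half. Beside two other classes computed alike, from the most downhill on, each with its median reaction energy and the median of how far the bonds have come at its saddle points: 123 steps of the kind a 1,3-dipolar cycloaddition of an azomethine ylide to an alkyne: -67.2 kcal/mol, 21%; this step's own class, 209 steps: -27.6 kcal/mol, 48%; 44 steps of the kind a loss of carbon dioxide from a 1,3,4-oxathiazol-2-one to a nitrile sulfide: +8.6 kcal/mol, 62%. Eight of ten or more of the steps of this step's class keep within 9 points of its median; allow for as much on a next step of the class.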